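Let us start by reading what sits on the ring atoms of `C[C:7]1(C)[CH2:5][C:6](=O)[N:1]1c1ccc([N+](=O)[O-])cc1`. The molecule has a four-membered ring of N1, C5, C6 and C7. C7 carries two methyl groups and is bonded to N1 and to C5. C5 is a plain methylene between C7 and C6. C6 is a carbonyl carbon, bonded to C5 and to N1. N1 carries a benzene ring with a nitro group para to the nitrogen, and that aryl group stays on N1 on both sides of the drawing.

Now we write the whole step on the board: `C[C:7]1(C)[CH2:5][C:6](=O)[N:1]1c1ccc([N+](=O)[O-])cc1>>C[C:7](C)=[CH2:5].O=[N+]([O-])c1ccc([N:1]=[C:6]=O)cc1`. We read the changes off the two sides. C5-C6 breaks, and C7-N1 breaks. C5-C7 rises to a double bond, and N1-C6 rises to a double bond. The dimethyl carbon and the methylene leave as one molecule, and the nitrogen and the carbonyl group leave with the aryl ring as the other.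

The step drawn here, read from left to right, is a [2+2] cycloreversion of a beta-lactam to an alkene and an isocyanate.

The saddle point and the minima on both sides are optimised at B3LYP-D3(BJ)/def2-SVP, and every other level is a single point on those structures. That leaves us with three open questions. How high is the barrier at the level that found these structures? What does each other level do to that barrier? And what separates the two sides of the step at each level?

First we fix our convention: the setting, unless another is named: electronic energy, B3LYP-D3(BJ)/def2-SVP, the gas phase, with a barrier measured from the reactant at its lowest located minimum.

We take the shifts one level at a time, and we begin with the level whose name keeps B3LYP. Set against B3LYP-D3(BJ)/def2-SVP, B3LYP/6-31G(d)//B3LYP-D3(BJ)/def2-SVP lowers the barrier, counted from the reactant at its lowest located minimum, by 3.6 kcal/mol; both barriers are in electronic energy in the gas phase.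

Now the name of the method changes, and the basis set with it. Set against B3LYP-D3(BJ)/def2-SVP, ωB97X-D/6-311+G(d,p)//B3LYP-D3(BJ)/def2-SVP raises the barrier, counted from the reactant at its lowest located minimum, by 4.2 kcal/mol; both barriers are in electronic energy in the gas phase.

Then the name of the method stays, and the basis set changes again. Set against B3LYP-D3(BJ)/def2-SVP, ωB97X-D/def2-SVP//B3LYP-D3(BJ)/def2-SVP raises the barrier, counted from the reactant at its lowest located minimum, by 9.0 kcal/mol; both barriers are in electronic energy in the gas phase.

With the shifts on the board, we write down the barriers themselves, in the same order. Our starting entry from the calculation is a 46.5 kcal/mol barrier above the reactant at its lowest located minimum, in electronic energy at B3LYP-D3(BJ)/def2-SVP in the gas phase. Beside it we put a 42.9 kcal/mol barrier above the reactant at its lowest located minimum, in electronic energy at B3LYP/6-31G(d)//B3LYP-D3(BJ)/def2-SVP in the gas phase. The next entry is a 50.7 kcal/mol barrier above the reactant at its lowest located minimum, in electronic energy at ωB97X-D/6-311+G(d,p)//B3LYP-D3(BJ)/def2-SVP in the gas phase. The row closes with a 55.5 kcal/mol barrier above the reactant at its lowest located minimum, in electronic energy at ωB97X-D/def2-SVP//B3LYP-D3(BJ)/def2-SVP in the gas phase.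

That leaves the question of the two ends of the step, the reactant on one side and the alkene and the isocyanate on the other. We begin this row with a reaction energy that comes to 22.1 kcal/mol between the separate, relaxed molecules of the two sides, in electronic energy at B3LYP-D3(BJ)/def2-SVP in the gas phase. The second entry is a reaction energy that comes to 14.5 kcal/mol between the separate, relaxed molecules of the two sides, in electronic energy at B3LYP/6-31G(d)//B3LYP-D3(BJ)/def2-SVP in the gas phase. The third entry is a reaction energy that comes to 24.2 kcal/mol between the separate, relaxed molecules of the two sides, in electronic energy at ωB97X-D/6-311+G(d,p)//B3LYP-D3(BJ)/def2-SVP in the gas phase. We finish the board with a reaction energy that comes to 28.5 kcal/mol between the separate, relaxed molecules of the two sides, in electronic energy at ωB97X-D/def2-SVP//B3LYP-D3(BJ)/def2-SVP in the gas phase.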